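I start with what the forecaster could see. It had the two drawn structures, `[NH2:4][c:8]1[cH:9][cH:7][nH][n:6]1` and `[NH-][C+]1C[CH+]N[N-]1`, the list of bonds that change, the level and the medium. It had no energy, no length, no bond order. Everything else had to come from the drawing.

I read the drawing myself. The reactant is a five-membered ring with an amino group outside it. N4 is the nitrogen of that group and sits on C8. C9 is the ring carbon next to C8. H4 starts on N4 and ends on C9. So N4-H4 breaks and C9-H4 forms. No other atom changes partner. The labelled reaction is `[nH]1[n:6][c:8]([NH2:4])[cH:9][cH:7]1>>N1[N-:6][C+:8]([NH-:4])[CH2:9][CH+:7]1`.

Now the forecaster's line of thought. The forecaster reasoned that H4 must bridge N4 and C9 across C8 in a tight four-centre arrangement. It expected such a shift of hydrogen to be costly in itself. The forecaster argued that the orbitals at the two ends would be out of phase for the migrating hydrogen. It also expected very acute angles at H4. The forecaster thought that the ring would give up its cyclic delocalisation once C9 is saturated. It judged that the charge-separated product should lie well above the reactant. From that the forecaster concluded that the transition state should look like the product and be late. It expected the new bond to carbon to be stretched beyond a normal one yet clearly bonding. It expected the old bond to nitrogen to be stretched well beyond its resting value. For the barrier it guessed a very high figure.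

I go to the geometry next. H4 begins on the nitrogen, with N4-H4 measuring 1.01 Å at the reactant end of the path. At the saddle point the optimised structure has N4-H4 measuring 1.45 Å at the transition state. On this breaking bond, the forecast of 1.32 Å for N4-H4 is 0.13 Å shorter than the calculated value and counts as a hit. Then the other side of the bridge. The calculation finds C9-H4 measuring 1.40 Å. The forecast of 1.45 Å for C9-H4 is 0.05 Å longer than the calculated value and counts as a hit. When the shift is done, the path closes with C9-H4 measuring 1.10 Å at the product end of the path.

How far along is each bond at the top? I need a convention before I answer: charges are IAO charges and bond orders are Wiberg bond orders in the IAO basis, at B3LYP-D3(BJ)/def2-SVP. The bridge carries N4-H4 with a bond order of 0.38 at the transition state and C9-H4 with a bond order of 0.44. In terms of progress, N4-H4 stands at 60% of its change in bond order. For its partner, C9-H4 stands at 48% of its change in bond order. Over the pair, the two forming and breaking bonds have made 54% of their change in bond order on average. The frame around the bridge shows N4-C8 with a bond order of 1.47 and C8-C9 with a bond order of 1.03. Along the way, the path has a single stage. Where does that put the saddle point? The blind forecast that the transition state would be late does not hold: the saddle point is central.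

Last, the energy. One statement covers it: the level is ωB97M-V/def2-TZVP//B3LYP-D3(BJ)/def2-SVP in the gas phase and the energies are given in electronic energy, unless something else is named; a barrier is counted from the minimum at the reactant end of the path. The two minima are separated by a 39.0 kcal/mol reaction energy in electronic energy between the minima at the two ends of the path at ωB97M-V/def2-TZVP//B3LYP-D3(BJ)/def2-SVP in the gas phase. The climb to the four-centre saddle point comes out as a barrier of 93.1 kcal/mol in electronic energy above the minimum at the reactant end of the path at ωB97M-V/def2-TZVP//B3LYP-D3(BJ)/def2-SVP in the gas phase. As to that height, the blind forecast of 72.0 kcal/mol for the barrier in electronic energy above the minimum at the reactant end of the path at ωB97M-V/def2-TZVP//B3LYP-D3(BJ)/def2-SVP in the gas phase lies 21.1 kcal/mol under the calculated value.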